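`[CH:8]#[N+:5][S-:6].C[C:3](C)=[CH:2]C1CC1`

C8-C2 and S6-C3 are the two bonds you have to make, and you can read them off the reaction as drawn: `[CH:8]#[N+:5][S-:6].C[C:3](C)=[CH:2]C1CC1>>C[C:3]1(C)[S:6][N:5]=[CH:8][C@H:2]1C1CC1`. No bond has to break outright. C2-C3 drops to a single bond, and C8-N5 is drawn triple on the left and double on the right.

Start with the two partners. In `[CH:8]#[N+:5][S-:6]` you have a chain of three atoms, C8, N5 and S6, with one hydrogen on C8, the positive formal charge on N5 and the negative one on S6. In `C[C:3](C)=[CH:2]C1CC1` the double bond runs between C3, which bears two methyl groups, and C2, which bears a hydrogen and a three-membered ring. The step drawn here, read from left to right, is a 1,3-dipolar cycloaddition of a nitrile sulfide to an alkene.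

Now read the new ring round with me: C3, S6, N5, C8, C2, and back to C3. C8 is bonded to C2, S6 to C3, and N5 stands between S6 and C8. In the drawn ring N5 and S6 carry no formal charge, and N5 is joined to C8 by a double bond. C3 keeps its two methyl groups, and C2 keeps its hydrogen and its three-membered ring. The molecule on the right, `CC1(C)SN=C[C@H]1C1CC1`, holds a five-membered ring with the three-membered ring attached to it.

Now you need an energy scale and a measure of bond change. What follows is electronic energy at B3LYP-D3(BJ)/def2-SVP in the gas phase wherever nothing else is named, with each barrier counted from the complex of the two partners. By bond order is meant the Wiberg bond order in the IAO basis.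

Keep your eye on C8-C2 and S6-C3 from here on. Start with the distance between C8 and C2, and the one between S6 and C3. 2% into the stretch of the path in which the bonds change, the electronic energy at B3LYP-D3(BJ)/def2-SVP in the gas phase stands at 9.5 kcal/mol above the complex of the two partners; C8-C2 is 2.57 Å long (bond order 0.06), S6-C3 is 3.13 Å long (0.05).

Where does the transition state lie? The transition state comes at 25% of the stretch of the path in which the bonds change. And how far have the bonds come there? Judged by how far the bond changes have come at the transition state, 26% on average (under 40% early, over 60% late), the transition state is early; the per cent of the stretch says where it lies on the way, which is another measure. How high does it stand? The calculation gives a 13.8 kcal/mol barrier in electronic energy above the complex of the two partners at B3LYP-D3(BJ)/def2-SVP in the gas phase. Beside it stands a 17.4 kcal/mol barrier in electronic energy above the complex of the two partners at ωB97M-V/def2-TZVP//B3LYP-D3(BJ)/def2-SVP in the gas phase.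

Now return to C8 and C2, and to S6 and C3. 50% into the stretch of the path in which the bonds change, the electronic energy at B3LYP-D3(BJ)/def2-SVP in the gas phase stands at 3.3 kcal/mol above the complex of the two partners; C8-C2 is 1.76 Å long (bond order 0.75), S6-C3 is 2.77 Å long (0.50).

The point at 50% of that stretch is not the path's end: its energy stands 40.3 kcal/mol above the minimum at the product end of the path. For the step you have a -37.0 kcal/mol reaction energy in electronic energy between the minima at the two ends of the path at B3LYP-D3(BJ)/def2-SVP in the gas phase. This step's reaction energy is better taken from ωB97M-V/def2-TZVP, which on the same geometries gives -46.1 kcal/mol.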